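How much does the barrier of this step change when I move to another level of theory?

Start with the bonds to be made and broken: in `c1cc([N+:5](=[CH2:10])[CH-:3]/[CH:4]=[CH:9]\[CH3:8])co1>>c1cc([N:5]([CH3:10])/[CH:3]=[CH:4]\[CH:9]=[CH2:8])co1`, H8-C10 forms and H8-C8 breaks. Now walk along the reactant. C8 is a methyl carbon bonded to C9, and C9 is double-bonded to C4. C4 is bonded to C3, which carries the formal minus charge. C3 is bonded to N5, which carries the formal plus charge, and N5 is double-bonded to the methylene carbon C10. So H8 passes between the two ends of a chain of six atoms, from C8 to C10.

The drawn product has lost both formal charges, and that takes a rearrangement of the chain as well. C8-C9 rises to a double bond and C4-C3 rises to a double bond. C9-C4 drops to a single bond and N5-C10 drops to a single bond. The five-membered ring with its oxygen, attached at N5, is drawn alike on both sides.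

The step drawn here, read from left to right, is a [1,6] shift of hydrogen from a methyl group, cis to the dipole on the far carbon of the vinyl group, to the methylene end of a vinyl azomethine ylide, giving an N-methyl-1-aminodiene.

The saddle point and the minima on both sides were optimised at B3LYP-D3(BJ)/def2-SVP, and every other level here is a single point on those geometries. That leaves two questions for you. What does each of the other levels do to the barrier, and how high does the barrier stand at each one? One convention comes before any energy: unless the sentence names something else, read every energy as electronic energy at B3LYP-D3(BJ)/def2-SVP in the gas phase and every barrier as measured from the reactant at its lowest located minimum.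

Take the change of basis set to begin with: going from B3LYP-D3(BJ)/def2-SVP to B3LYP-D3(BJ)/6-31G(d)//B3LYP-D3(BJ)/def2-SVP, in electronic energy in the gas phase, moves the barrier, counted from the reactant at its lowest located minimum, by 0.3 kcal/mol: the two values count as about the same. Now change the functional and keep the basis set: going from B3LYP-D3(BJ)/def2-SVP to ωB97X-D/def2-SVP//B3LYP-D3(BJ)/def2-SVP, in electronic energy in the gas phase, moves the barrier, counted from the reactant at its lowest located minimum, by 0.4 kcal/mol: the two values count as about the same.

With those shifts in hand, how high is the barrier itself? In the calculation, the barrier in electronic energy above the reactant at its lowest located minimum in the gas phase, always with the saddle point and the minima on both sides as optimised at B3LYP-D3(BJ)/def2-SVP, comes to 4.7 kcal/mol at B3LYP-D3(BJ)/def2-SVP, 5.0 kcal/mol at B3LYP-D3(BJ)/6-31G(d) and 4.3 kcal/mol at ωB97X-D/def2-SVP.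

Now go to the far end of the path, where the product stands against the reactant. The geometry's own level gives a reaction energy of -25.7 kcal/mol at B3LYP-D3(BJ)/def2-SVP in the gas phase, in electronic energy, between the reactant and the product, each at its lowest located minimum. The change of basis set brings a reaction energy of -26.2 kcal/mol at B3LYP-D3(BJ)/6-31G(d)//B3LYP-D3(BJ)/def2-SVP in the gas phase, in electronic energy, between the reactant and the product, each at its lowest located minimum. The change of functional brings a reaction energy of -29.1 kcal/mol at ωB97X-D/def2-SVP//B3LYP-D3(BJ)/def2-SVP in the gas phase, in electronic energy, between the reactant and the product, each at its lowest located minimum.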